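Which bonds have to change in `CC[C@H:1]1[CH2:6][CH:8]=[N:2]1>>CC/[CH:1]=[N:2]\[CH:8]=[CH2:6]`? C6-C1 breaks. C6-C8 rises to a double bond, N2-C1 rises to a double bond, and C8-N2 drops to a single bond.

As drawn, from left to right, this step is a four-electron ring opening of a 1-azetine.

What do the two ends of the step look like? The reactant `CC[C@H:1]1[CH2:6][CH:8]=[N:2]1` holds a four-membered ring of C1, C6, C8 and N2, with an ethyl group on C1 and a double bond between C8 and N2. The product `[CH2:6]=[CH:8]/[N:2]=[CH:1]\CC` is an open chain. The ethyl group is still on C1, C1 is doubly bonded to N2, N2 is singly bonded to C8, and C8 carries the methylene end C6.

Which structures do the energies belong to? The saddle point and the minima on both sides were optimised at B3LYP-D3(BJ)/def2-SVP. Every other level in this account is a single point on those geometries. Three things are open: how high the saddle point stands above the ring, how the ring and the chain compare in energy, and what the two other levels make of the same structures.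

How high is the barrier at the level of the geometries? What follows is electronic energy at B3LYP-D3(BJ)/def2-SVP in the gas phase wherever nothing else is named, with each barrier counted from the reactant at its lowest located minimum. For the opening of the ring, the calculation has a barrier in electronic energy above the reactant at its lowest located minimum at B3LYP-D3(BJ)/def2-SVP in the gas phase that comes to 37.0 kcal/mol. The step from ring to chain as a whole comes with a reaction energy of -6.1 kcal/mol in electronic energy between the separate, relaxed molecules of the two sides at B3LYP-D3(BJ)/def2-SVP in the gas phase.

What does B3LYP/6-31G(d) give for the same structures? Single points on those geometries yield a barrier in electronic energy above the reactant at its lowest located minimum at B3LYP/6-31G(d)//B3LYP-D3(BJ)/def2-SVP in the gas phase that comes to 37.9 kcal/mol. For the two ends of the step there is a reaction energy of -4.9 kcal/mol in electronic energy between the separate, relaxed molecules of the two sides at B3LYP/6-31G(d)//B3LYP-D3(BJ)/def2-SVP in the gas phase. Going from B3LYP-D3(BJ)/def2-SVP to B3LYP/6-31G(d)//B3LYP-D3(BJ)/def2-SVP, in electronic energy in the gas phase, moves the barrier, counted from the reactant at its lowest located minimum, by 0.9 kcal/mol, which counts as about the same.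

And what of ωB97M-V/def2-TZVP? Here single points on the same geometries yield a barrier in electronic energy above the reactant at its lowest located minimum at ωB97M-V/def2-TZVP//B3LYP-D3(BJ)/def2-SVP in the gas phase that comes to 40.2 kcal/mol. The ring and the chain are then set apart by a reaction energy of -1.9 kcal/mol in electronic energy between the separate, relaxed molecules of the two sides at ωB97M-V/def2-TZVP//B3LYP-D3(BJ)/def2-SVP in the gas phase. Going from B3LYP-D3(BJ)/def2-SVP to ωB97M-V/def2-TZVP//B3LYP-D3(BJ)/def2-SVP, in electronic energy in the gas phase, raises the barrier, counted from the reactant at its lowest located minimum, by 3.1 kcal/mol.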